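The structures as drawn set out the groups around the reacting atoms: `Cc1cc(O)c(N(C[CH:2]=[CH2:6])C(=O)C2CCN(c3ccc(C(F)(F)F)cn3)CC2)[c:8]c1>>Cc1cc(O)c2[c:8](c1)[CH2:6][CH:2]CN2C(=O)C1CCN(c2ccc(C(F)(F)F)cn2)CC1`. In the reactant, C8 is the radical centre of a benzene ring, and the ring carbon next to C8 carries the amide nitrogen. The hydroxyl group stands on the neighbouring ring carbon on the far side of that nitrogen, and the methyl group sits two ring atoms from C8. The nitrogen bears the allyl group, with C2 as its inner alkene carbon and C6 as its terminal one. The amide carbonyl links the nitrogen to a piperidine ring, which carries a pyridine ring with a trifluoromethyl group. The bond C6-C8 forms, C6-C2 becomes single, and in the product the radical centre is C2. The change drawn is an attack of an aryl radical on an allyl group that closes a six-membered ring.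

The forecaster reasoned that an aryl radical would be very reactive and that turning the alkene pi bond into a carbon-carbon sigma bond would be strongly exothermic. It expected an early transition state with a long forming bond. The short tether should add to the barrier of a comparable intermolecular addition. The allyl chain would have to fold for C6 to reach the radical orbital.

The calculation places C6-C8 at 2.32 Å at the transition state. The guess of 2.31 Å for C6-C8 came out 0.01 Å too short. The allyl bond appears as C6-C2 at 1.32 Å at the reactant end of the path, C6-C2 at 1.35 Å at the transition state and C6-C2 at 1.49 Å at the product end of the path. The new bond stands with C6-C8 of length 1.51 Å at the path's end.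

The remaining question is the height of the step. The zero is the starting minimum, in gas-phase electronic energy. The coordinates and energies were obtained with the neural network potential OrbMol v2. The calculation gives the step a barrier of 5.0 kcal/mol. The blind guess of 8.5 kcal/mol for the barrier proved 3.5 kcal/mol too high. The computed step closes with a -38.3 kcal/mol reaction energy, between the two end minima. The path began from a single initial conformer. The potential stands in for ωB97M-V with def2-TZVPD.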